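The forecaster had before it only the drawn structures, the two bonds that change, and the level and medium of the calculation; no energy, length or frequency of the calculation was available to it. The reactant is `N#C[C@H:2]1C[C@H]2C[N:1]21`, a bicyclic amine in which C2 carries the cyano group and H2 and is bonded directly to the ring nitrogen N1. In the product `N#C[C-:2]1C[C@H]2C[NH+:1]21` the hydrogen sits on nitrogen, C2 bears a formal negative charge and N1 a formal positive one. C2-H2 breaks and N1-H2 forms, and the three reacting atoms close a ring of three atoms at the transition state.

The forecaster reasoned that a hydrogen moving between two directly bonded atoms would have to pass through a very acute angle. It thought that the hydrogen could not reach the nitrogen lone pair along its natural direction while still held by carbon, and it expected this poor alignment to be costly. The forecaster argued that the cyano group should spread the negative charge developing on C2 and so ease the loss of the proton. The forecaster judged the ring nitrogen to be a weak base. With nothing around the molecule to support separated charges, the charge-separated product was expected to lie high above the neutral reactant. From that the forecaster inferred that the transition state should look like the product, with the bond to carbon stretched considerably and the bond to nitrogen close to made but still long.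

On geometry, the calculation starts from a C2-H2 distance of 1.10 Å at the reactant end of the path and finishes with an N1-H2 distance of 1.02 Å at the product end of the path. Between them the saddle point shows N1-H2 at 1.13 Å and C2-H2 at 1.49 Å at the transition state, and it carries a single imaginary frequency of 1623i cm-1. As to the course of the transfer, the path runs in one stage. For the electronic description, bond orders are Wiberg bond orders in the IAO basis and charges are IAO charges, at B3LYP-D3(BJ)/def2-SVP. The calculation gives N1-H2 with a bond order of 0.55 at the transition state and C2-H2 with a bond order of 0.29. The carbon goes from C2 with a charge of -0.04 e at the reactant end of the path to C2 with a charge of -0.22 e at the transition state, and the migrating hydrogen there appears as H2 with a charge of 0.32 e.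

The energies need a convention: barriers are counted from the minimum at the reactant end of the path; unless something else is named they are given in electronic energy, in the gas phase, at ωB97M-V/def2-TZVP//B3LYP-D3(BJ)/def2-SVP. The calculation gives a reaction energy of 42.2 kcal/mol in electronic energy between the minima at the two ends of the path at ωB97M-V/def2-TZVP//B3LYP-D3(BJ)/def2-SVP in the gas phase. For the climb to the saddle point, on this one geometry the barrier in electronic energy above the minimum at the reactant end of the path in the gas phase comes to 73.9 kcal/mol at B3LYP-D3(BJ)/def2-SVP, 77.5 kcal/mol at M06-2X/def2-TZVP and 77.8 kcal/mol at ωB97M-V/def2-TZVP.

The verdicts can now be taken item by item. On the forming bond, the blind forecast of 1.28 Å for N1-H2 at the transition state came out 0.15 Å too long, which counts as a hit. On the breaking bond, the forecast of 1.38 Å for C2-H2 came out 0.11 Å too short, which counts as a hit. On the place of the saddle point along the path, the blind forecast that the transition state would be late holds: this is a late transition state. On the energy, the blind forecast of 52.0 kcal/mol for the barrier in electronic energy above the minimum at the reactant end of the path at ωB97M-V/def2-TZVP//B3LYP-D3(BJ)/def2-SVP in the gas phase came out 25.8 kcal/mol too low.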